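I read the structures before anything else. The reactant is `[H]/[N:2]=[C:9](\C)[N:8](O)[C:6](C)(C)C`. C6 is the central carbon of a tert-butyl group, with three methyl groups on it. It is bonded to N8. N8 also carries a hydroxyl group and is bonded to C9. C9 bears a methyl group and a double bond to N2. N2 carries one hydrogen.

Now the product, `C/[C:9]([NH:2][C:6](C)(C)C)=[N:8]\O`. The tert-butyl carbon sits on N2. The hydroxyl group stays on N8. So I list the changes. C6-N8 breaks. C6-N2 forms. N8-C9 rises to a double bond. C9-N2 drops to a single bond. The reacting atoms are C6, N8, C9 and N2, so the transition state holds a ring of four atoms. The tert-butyl group changes nitrogen, and the double bond changes sides.

What would one expect from the structures alone? The forecaster reasoned that a tertiary carbon with three methyl groups could carry much positive charge. It reasoned that the two nitrogens would share the negative charge through the unit between them. The forecaster pictured something like a tert-butyl cation between two nitrogen lone pairs, so that both partial bonds should be long. The forecaster thought the four-membered bridge awkward in shape and the charge separation poorly stabilised without a medium, so that the barrier should be high. It reasoned that the product should be the more stable side and that the saddle point should therefore come early. The forming bond was expected to be somewhat longer than the breaking one. The breaking bond was expected to have moved further from its reactant bond order than the forming bond.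

I take the geometry of the saddle point next. The calculation gives 2.45 Å for C6-N2 and 2.44 Å for C6-N8 at the transition state. On the forming contact: the forecast of 2.25 Å for C6-N2 is 0.20 Å shorter than the calculated value. On the breaking contact: the forecast of 2.15 Å for C6-N8 is 0.29 Å shorter than the calculated value.

Distances do not tell me how much bonding is left. I need bond orders, and one note on them: the bond orders are of Wiberg's kind, in the IAO basis and the charges are IAO charges, at B3LYP-D3(BJ)/def2-SVP on the data set's geometries. The calculation finds C6-N2 with a bond order of 0.30 at the transition state and C6-N8 with a bond order of 0.28. How far has each come? C6-N2 stands at 30% of its change in bond order, and C6-N8 stands at 71% of its change in bond order. On the two changing bonds: the blind forecast that C6-N8 would be further along than C6-N2 at the transition state holds: at the transition state, C6-N8 is further along than C6-N2. The frame between the nitrogens shows N8-C9 with a bond order of 1.42 at the transition state and C9-N2 with a bond order of 1.51. Where does the saddle point stand between the two sides? The two forming and breaking bonds have made 51% of their change in bond order on average, and this is a central transition state.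

How is the charge spread? The calculation puts C6 with a charge of 0.24 e at the transition state, beside N8 with a charge of -0.24 e and N2 with a charge of -0.53 e.

Now I am ready for energies. The convention: barriers are counted from the reactant as the data set optimised it on its own; unless something else is named they are given in electronic energy, in the gas phase, at B3LYP-D3/TZVP. The RGD1 data set reports no path followed from this saddle point at a DFT level; it assigned the saddle point to this reaction with a trained classifier; the energies, at B3LYP-D3/TZVP, are the set's own, and the bond orders and charges are ours, at B3LYP-D3(BJ)/def2-SVP on the set's geometries. How high is the climb? The calculation gives a barrier in electronic energy at B3LYP-D3/TZVP in the gas phase (above the reactant as the data set optimised it on its own) that comes to 59.8 kcal/mol. On that height: the blind forecast of 38.0 kcal/mol for the barrier in electronic energy at B3LYP-D3/TZVP in the gas phase (above the reactant as the data set optimised it on its own) lies 21.8 kcal/mol under the calculated value. How do the two sides compare? The calculation gives a reaction energy of -7.9 kcal/mol in electronic energy at B3LYP-D3/TZVP in the gas phase (between the molecules of the two sides, each as the data set optimised it on its own). For the way back the calculation gives a reverse barrier of 67.7 kcal/mol in electronic energy at B3LYP-D3/TZVP in the gas phase (above the product as the data set optimised it on its own).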